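The bonds that change in `FC(F)(F)[C+]([CH:2]=[CH2:7])[C:5](C(F)(F)F)=[CH2:4]>>FC(F)(F)C1=[C:5](C(F)(F)F)[CH2:4][CH2:7][CH+:2]1` are C7-C4, C7-C2 and C5-C4. C7-C4 forms, and this new bond closes the ring. C7-C2 drops to a single bond. C5-C4 drops to a single bond. Neither of these two old bonds breaks, and C7 stays attached to C2 while C4 stays attached to C5.

As drawn, from left to right, this step is a 4 pi electrocyclic ring closure of a pentadienyl cation.

What, then, is the starting structure? The reactant, `FC(F)(F)[C+]([CH:2]=[CH2:7])[C:5](C(F)(F)F)=[CH2:4]`, is an open chain of five carbons with a formal positive charge on its middle carbon, which carries no label. On one side of that carbon stands C2, doubly bonded to the methylene end C7. On the other side stands C5, doubly bonded to the methylene end C4. The two ends of the chain are the atoms that meet.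

Which groups sit at the reacting atoms? C7 and C4 each carry two hydrogens and nothing else. C2 carries one hydrogen. C5 carries a trifluoromethyl group, and the charged middle carbon next to it carries a second trifluoromethyl group. Both of these groups therefore stand on one side of the chain, on neighbouring carbons, while the C2 side bears hydrogens alone.

What does the closure give? The product, `FC(F)(F)C1=[C:5](C(F)(F)F)[CH2:4][CH2:7][CH+:2]1`, holds a ring of five carbons. Going round it, C7 is bonded to C4, C4 to C5, C5 to the carbon that was the middle of the chain, that carbon to C2, and C2 back to C7. C4 and C7 are now two neighbouring methylene groups. The one double bond of the ring joins the two carbons that carry the trifluoromethyl groups, and each group stays on its carbon. The formal positive charge stands on C2, which keeps its one hydrogen and has the ring carbon with a trifluoromethyl group as one neighbour.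

Does any atom move from one carbon to another? None does: both sides hold the same atoms, every hydrogen stays on its carbon, and the drawn change is one new bond, one new ring and a new place for the formal charge.

How far along its path does the saddle point of this closure lie, and where does this step stand among its like?

A bond's progress is the share made of its change in Wiberg bond order from end to end of the path; the energies, electronic, in the gas phase, at B3LYP-D3(BJ)/def2-SVP, count from the minimum at the reactant end of the path. The step has a barrier of 3.2 kcal/mol and a reaction energy of -26.6 kcal/mol. The saddle point has C7-C4 at 2.33 Å (bond order 0.31). There the forming bond has come 24% of its way; in its class, 180 steps computed alike, the median is 29% and eight of ten lie between 21% and 43%: this step lies inside that span. Cut in two at their median reaction energy, -21.1 kcal/mol, these steps part so: the more downhill half has its saddle points at a median of 25%, the other half at 38%: in this class the bonds have come less far at the saddle points of the more downhill steps; this step is of the more downhill half. Three classes computed alike, in the order of their median reaction energies, each with that median and with the median of how far the bonds have come at its saddle points: a [4+2] cycloaddition of an alpha-oxoketene with an alkyne to a 4H-pyran-4-one, 244 steps: -58.4 kcal/mol, 24%; this step's class, 180 steps: -21.1 kcal/mol, 29%; a Diels-Alder reaction of an azine with an alkene, 221 steps: -6.9 kcal/mol, 42%. Within 14 points of the median of this step's class: there lie eight of ten or more of its steps, and so much a next step of the class has to allow for; less far the more downhill that next step is. At the more reliable ωB97M-V/def2-TZVP the median reaction energy for the Diels-Alder reaction of an azine with an alkene would be about -13 kcal/mol in place of -6.9 kcal/mol.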